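`C1CC1[C:6]#[N+:8][O-:9].COC[C:7]#[CH:3]>>COC[c:7]1[c:6](C2CC2)[n:8][o:9][cH:3]1`

`C1CC1[C:6]#[N+:8][O-:9].C[C:7]#[CH:3]>>C[c:7]1[c:6](C2CC2)[n:8][o:9][cH:3]1`

The two reactions shown share their class: either one, taken from left to right as drawn, is a 1,3-dipolar cycloaddition of a nitrile oxide to an alkyne.

The single change between the two structures stands on C7: a methoxymethyl group in the methoxymethyl member, a methyl group in the methyl member. The left-hand side of each reaction holds two molecules. One is the same in both members: a nitrile oxide with a cyclopropyl group on C6, a triple bond C6-N8, a positive formal charge on N8 and a negative one on O9. The other is a terminal alkyne with the triple bond C7-C3, C3 being its end carbon. The right-hand side of each reaction holds one molecule, an isoxazole whose five-membered ring runs C3, C7, C6, N8, O9. Two new bonds stand there, C6-C7 and O9-C3, and they close that ring. C6-N8 and C7-C3, triple on the left-hand side, are bonds of that ring on the right-hand side, and the formal charges on N8 and O9 are gone. The changed group is bonded directly to C7 on both sides, so it sits on an atom whose bonds change. In the methoxymethyl member its methylene carbon is the atom on C7, and the ether oxygen stands two bonds from C7; in the methyl member its one carbon is the atom on C7.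

The four numbers rest on the structures optimised in the gas phase; the four reaction energies are electronic energies, computed at B3LYP-D3(BJ)/def2-SVP; reaction energies are ranked with their signs, the more negative being the lower, and not ranked at 1.0 kcal/mol or less apart; either member's reaction energy is a difference between the separate, relaxed molecules of the two sides: right-hand side less left-hand side. In the gas phase the reaction energy of the methoxymethyl member is -83.5 kcal/mol and that of the methyl member -79.6 kcal/mol; the difference comes to 3.9 kcal/mol, and the lower value belongs to the methoxymethyl member. The reaction energies in a conductor-like polarizable continuum model of acetonitrile are -80.6 kcal/mol (the methoxymethyl member) and -76.9 kcal/mol (the methyl member): a difference of 3.7 kcal/mol, and the methoxymethyl member lies lower. Subtracting the methoxymethyl member's reaction energy from the methyl member's gives the energy of a formal exchange: the methyl member's reaction forwards, the methoxymethyl member's backwards. The step from the gas phase to the conductor-like model of acetonitrile changes the reaction energy of the methoxymethyl member by +2.9 kcal/mol and that of the methyl member by +2.7 kcal/mol; the difference between the two changes by 0.2 kcal/mol, from +3.9 kcal/mol to +3.7 kcal/mol. From 82 reactions of this class 101 pairs were formed and counted: the median shift of a reaction energy is 2.1 kcal/mol in size, the median change of a difference 0.4 kcal/mol; eight in ten differences change by 0.9 kcal/mol or less; a lower member can be named in the gas phase in 61 pairs: in the conductor-like model of acetonitrile the same member is lower in 55, the other in none, and the call is too close in 6; this pair was itself counted. In the case of one more pair from this class, take the difference in the conductor-like model of acetonitrile to be its value in the gas phase: within 0.9 kcal/mol of that value eight times out of ten; the ranking is kept in 55 of 61 ranked pairs; the 0.4 kcal/mol of a difference compares with 2.1 kcal/mol for a reaction energy on its own: at least double; whether the continuum model is right in itself, these counts do not say. This pair: a change of 0.2 kcal/mol in the difference, within the 0.9 kcal/mol that covers eight pairs in ten; the methoxymethyl member stays the lower member, in the gas phase and in the conductor-like model of acetonitrile.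

How often such an estimate holds was counted on some computed cases of the class; for further cases it may hold less often.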